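What does the barrier of this step come to in two kinds of calculation, and what do I allow for on a next step of its class?

Let us take it slowly, starting with the groups at the reacting atoms, as drawn here: `C[C:9]#[N+:3][O-:1].c1coc([CH:8]=[O:2])n1>>C[C:9]1=[N:3][O:1][C@@H:8](c2ncco2)[O:2]1`. On the left stands acetonitrile oxide. Its C9 carries a methyl group and is joined by a triple bond to N3, which bears a positive formal charge, and N3 is joined by a single bond to O1, which bears a negative formal charge. Beside it stands an aldehyde built on an oxazole ring. Its aldehyde carbon C8 carries one hydrogen and a double bond to O2, and its third neighbour is the oxazole carbon that lies between the ring oxygen and the ring nitrogen.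

As drawn, from left to right, this step is a 1,3-dipolar cycloaddition of a nitrile oxide to a carbonyl group.

Now go through the bonds one at a time. C9 of the nitrile oxide meets O2 of the aldehyde, and the C9-O2 bond forms. O1 meets C8, and the O1-C8 bond forms. C9-N3 drops to a double bond, and O2-C8 drops to a single bond. The methyl group and the oxazole ring keep all their own bonds.

The product is new in one ring of five atoms, with C9, N3, O1, C8 and O2 in it, and it carries no formal charges. C9 bears the methyl group, a double bond to N3 and a single bond to O2. C8 bears its hydrogen, the oxazole ring, O1 and O2, and it is drawn as a stereocentre of one defined configuration.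

Gas phase, electronic energies, barriers from the separated molecules; the geometries come from B3LYP-D3(BJ)/def2-SVP.

The barrier of this step: 13.5 kcal/mol at M06-2X/def2-TZVP; 10.0 kcal/mol at ωB97M-V/def2-TZVP; the move, -3.5 kcal/mol.

Among the 42 steps of its class computed alike the median move is -3.3 kcal/mol; between -3.6 kcal/mol and -2.8 kcal/mol lie eight of ten: this step lies inside that span.

A next step of this class computed alike: its barrier at M06-2X/def2-TZVP plus the class's median, give or take 0.5 kcal/mol, is what to expect at ωB97M-V/def2-TZVP: it held in eight of ten or more of these steps.

On this step itself 13.5 kcal/mol with the median added gives 10.2 kcal/mol, 0.2 kcal/mol from the 10.0 kcal/mol at ωB97M-V/def2-TZVP: within that allowance; with nothing added the two barriers lie 3.5 kcal/mol apart; this step is itself among the 42 steps counted.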